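Faced with `n1nc(cn1Cc1[c:7]([Cl:2])nc2c(c1)cccc2)COc1c(Cl)cccc1.C[S-:3]>>n1n(Cc2cc3c(n[c:7]2[S:3]C)cccc3)cc(n1)COc1c(Cl)cccc1.[Cl-:2]`, the forecaster reasoned that the ring nitrogen beside C7 could carry the negative charge as the sulfur adds, and that the fused benzene ring would spread it further.

In kind, the step is an attack by an anion on an aromatic carbon that carries a halogen.

In the drawing, the methanethiolate carries its negative charge on S3, and C7 bears Cl2 and stands next to the ring nitrogen. The ring carbon beside C7 holds a methylene that links to a triazole ring. A second chlorine sits on the phenoxy ring, and it stays in place in the product. The bond C7-S3 forms, C7-Cl2 breaks, and chloride leaves as the second product.

The forecaster judged thiolate a soft, fairly stabilised anion and chloride a good leaving group. It reasoned that any addition adduct should be shallow or absent, with sulfur arriving and chloride beginning to leave at a single transition state. The forecaster argued that the neighbouring methylene would offer only mild inductive withdrawal. The forecaster thought that the thiolate should nestle against the polarised hydrogens of the triazole ring and the methylene groups. That binding would have to be partly given up to reach C7, and that should raise the barrier. It reasoned that no association entropy penalty would apply, so the free energy barrier should stay close to the electronic one. The forecaster concluded with a figure for the barrier. It also expected C7-S3 in the transition state to be noticeably longer than in the product, and C7-Cl2 should be clearly stretched from its length in the reactant.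

The energies and geometries rest on a neural network potential named OrbMol v2. Counting starts at the complex of both partners, with gas-phase free energy (Grimme's treatment of low modes, 298 K, 1 atm).

The calculation gives a barrier of 13.3 kcal/mol. The blind forecast of 16.0 kcal/mol for the barrier proved 2.7 kcal/mol too high. The step as drawn has a reaction energy of -27.7 kcal/mol, from one end of the path to the other, the products lying together as one complex. One conformer and arrangement of the partners was followed, and a lower one is not ruled out.

Now the bonds. GFN2-xTB supplied the Wiberg bond orders and the charges. For the bond to sulfur, the optimised structures have C7-S3 of length 1.75 Å at the product end of the path and C7-S3 at 2.31 Å at the saddle point. The forecast of 2.15 Å for C7-S3 came out 0.16 Å too short. The bonding there comes to a C7-S3 bond order of 0.42.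

On the chlorine side, the computed structures show C7-Cl2 of length 1.75 Å at the start of the path. The departing bond has a C7-Cl2 bond order of 0.86 at the saddle point, beside a C7-Cl2 separation of 1.82 Å at the saddle. The guess of 2.05 Å for C7-Cl2 ended up 0.23 Å too long. The potential stands in for ωB97M-V in def2-TZVPD. A correction fitted to DFT on steps of this kind lowered the energy of the saddle point by three tenths of a kcal/mol.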